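Question: for the cycloaddition `CO[C:4]1=[CH:7]C[CH:9]=[CH:1]1.O=C/[CH:5]=[CH:2]/Cl>>CO[C:4]1=[CH:1][C@H:9]2C[C@@H:7]1[C@@H:5](C=O)[C@@H:2]2Cl`, how high is the barrier at each of the levels applied to one set of optimised structures?

Two bonds have to be made: C7-C5 forms and C9-C2 forms. No bond is broken outright. Within the diene `CO[C:4]1=[CH:7]C[CH:9]=[CH:1]1`, C7-C4 drops to a single bond and C1-C9 drops to a single bond, while C4-C1 rises to a double bond. Within `O=C/[CH:5]=[CH:2]/Cl`, C5-C2 drops to a single bond. C4 carries the methoxy group, C5 the aldehyde group and C2 the chlorine atom. C7 and C9 are also linked through the methylene carbon of the five-membered ring, so the product `COC1=C[C@H]2C[C@@H]1[C@@H](C=O)[C@@H]2Cl` is bicyclic.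

At the saddle point the reacting atoms form a ring of six atoms, and the shape is endo, with the aldehyde's carbonyl group s-cis to the reacting C5-C2 double bond. The saddle point and the minima on both sides were optimised at B3LYP-D3(BJ)/def2-SVP in the gas phase; every other level is a single point on those structures.

What stays open is this. How high is the barrier at the level of the optimisation? What does each of the other levels give for it, and for the reaction energy? By how much does each differ from the starting value?

A word on the convention: what follows is electronic energy at B3LYP-D3(BJ)/def2-SVP in the gas phase wherever nothing else is named, with each barrier counted from the separated molecules. For the barrier, keeping the structures of the saddle point and of the minima on both sides as B3LYP-D3(BJ)/def2-SVP gave them, the barrier in electronic energy above the separated molecules in the gas phase is 5.1 kcal/mol at B3LYP-D3(BJ)/def2-SVP, 10.9 kcal/mol at B3LYP-D3(BJ)/def2-TZVP, 12.5 kcal/mol at M06-2X/def2-TZVP, 8.2 kcal/mol at PBE0-D3(BJ)/def2-TZVP and 15.4 kcal/mol at ωB97X-D/def2-TZVP.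

Now the reaction energies, in the same order of levels. The optimisation's own level yields a -30.8 kcal/mol reaction energy in electronic energy between the separate, relaxed molecules of the two sides at B3LYP-D3(BJ)/def2-SVP in the gas phase. Next stands a -22.7 kcal/mol reaction energy in electronic energy between the separate, relaxed molecules of the two sides at B3LYP-D3(BJ)/def2-TZVP//B3LYP-D3(BJ)/def2-SVP in the gas phase. The third entry is a -29.5 kcal/mol reaction energy in electronic energy between the separate, relaxed molecules of the two sides at M06-2X/def2-TZVP//B3LYP-D3(BJ)/def2-SVP in the gas phase. Then comes a -33.6 kcal/mol reaction energy in electronic energy between the separate, relaxed molecules of the two sides at PBE0-D3(BJ)/def2-TZVP//B3LYP-D3(BJ)/def2-SVP in the gas phase. The list closes with a -29.8 kcal/mol reaction energy in electronic energy between the separate, relaxed molecules of the two sides at ωB97X-D/def2-TZVP//B3LYP-D3(BJ)/def2-SVP in the gas phase.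

There remain the shifts of the barrier against the level of the optimisation. Going from B3LYP-D3(BJ)/def2-SVP to B3LYP-D3(BJ)/def2-TZVP//B3LYP-D3(BJ)/def2-SVP, in electronic energy in the gas phase, raises the barrier, counted from the separated molecules, by 5.8 kcal/mol. Going from B3LYP-D3(BJ)/def2-SVP to M06-2X/def2-TZVP//B3LYP-D3(BJ)/def2-SVP, in electronic energy in the gas phase, raises the barrier, counted from the separated molecules, by 7.4 kcal/mol. Going from B3LYP-D3(BJ)/def2-SVP to PBE0-D3(BJ)/def2-TZVP//B3LYP-D3(BJ)/def2-SVP, in electronic energy in the gas phase, raises the barrier, counted from the separated molecules, by 3.1 kcal/mol. Going from B3LYP-D3(BJ)/def2-SVP to ωB97X-D/def2-TZVP//B3LYP-D3(BJ)/def2-SVP, in electronic energy in the gas phase, raises the barrier, counted from the separated molecules, by 10.3 kcal/mol.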